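The question is this: for the step `O=c1o[cH:4][cH:8][cH:6][cH:3]1.C[C:9](Br)=[CH2:2]>>C[C@@:9]1(Br)[C@H:4]2OC(=O)[C@H:3]([CH:6]=[CH:8]2)[CH2:2]1`, how high is the barrier, how long are the two forming bonds at the transition state, and what does that transition state look like?

At first sight the forecaster thought that the six-membered ring would offer its four carbons and that the bromine-bearing double bond would offer its two. The step drawn here, read from left to right, is a Diels-Alder reaction of a 2-pyrone with an alkene. Partner A is `O=c1[cH:3][cH:6][cH:8][cH:4]o1`, which bears C3, C4, C6 and C8, and partner B is `[CH2:2]=[C:9](C)Br`, which bears C2 and C9.

The drawing settles which bonds are involved. Two bonds form, C3-C2 and C4-C9, and no bond breaks. In the ring, C4 is joined to the ring oxygen and C3 to the carbonyl carbon. C6-C8 rises to a double bond, C3-C6 and C8-C4 each drop to a single bond, and C2-C9 drops to a single bond as well. The ring oxygen and the carbonyl carbon remain in the product as a bridge. C2 is a bare methylene end, and C9 carries a methyl group and a bromine.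

The forecaster reasoned that C9 would be the harder carbon to bond to and that the bare methylene end would be the easier one. It expected C3-C2 to be well developed at the transition state, and it expected C4-C9 to stay long. The forecaster thought that partner A would have to give up the delocalization of its lactone ring. It reasoned that partner B would bring no strongly activating group because bromine and methyl should polarize it only weakly. It concluded that both points should add to the barrier. The forecaster argued that forming two new sigma bonds would release enough energy to keep the transition state from being late. It expected a central transition state with one bond fairly developed and the other only beginning.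

Now the calculation, beginning with the geometry. The finished product has C3-C2 measuring 1.56 Å at the product end of the path and C4-C9 measuring 1.55 Å. The optimised transition state has C3-C2 measuring 2.21 Å at the transition state. The forecast of 2.15 Å for C3-C2 proved 0.06 Å too short, which counts as a hit. At the carbon that bears the bromine, the same structure has C4-C9 measuring 2.21 Å. The forecast of 2.55 Å for C4-C9 proved 0.34 Å too long.

What motion carries the system across the saddle point? The structure has a single imaginary frequency of 519i cm-1. In this mode, C3-C2 makes up 41% of the stretching of the two forming bonds in the imaginary mode, and C4-C9 makes up 59% of the stretching of the two forming bonds in the imaginary mode.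

The next matter is the electronic description of the saddle point, and the charges are IAO charges and the bond orders are of Wiberg's kind, in the IAO basis, at B3LYP-D3(BJ)/def2-SVP. The two new bonds show a C3-C2 bond order of 0.39 at the transition state and a C4-C9 bond order of 0.37. Within the ring the calculation has a C6-C8 bond order of 1.48, a C3-C6 bond order of 1.36 and a C8-C4 bond order of 1.35. The old double bond of partner B stands at a C2-C9 bond order of 1.47. Along the path the bonds change in one stage, and along the path C3-C2 and C4-C9 change together. C3-C2 has made 40% of its change in bond order at the transition state, and C4-C9 has made 38% of its change in bond order. On average the two forming bonds stand at 39% of their change in bond order. On the question of where the saddle point stands on the path, the blind forecast that the transition state would be central does not hold: the saddle point is early.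

Now the charges at the two ends of the bond from the methylene carbon. The start of the path has -0.22 e on C3 at the reactant end of the path and -0.31 e on C2, and the saddle point has -0.18 e on C3 at the transition state and -0.27 e on C2. The other pair of carbons starts with 0.11 e on C4 at the reactant end of the path and -0.01 e on C9, and the saddle point has 0.08 e on C4 at the transition state and -0.05 e on C9. Taken as whole molecules, the two partners carry a net charge of 0.00 e on partner A at the transition state and a net charge of 0.00 e on partner B at the transition state.

The frontier orbitals of the two molecules come next. Partner A has the HOMO of partner A at -6.7 eV at B3LYP-D3(BJ)/def2-SVP and the LUMO of partner A at -1.9 eV at B3LYP-D3(BJ)/def2-SVP. Partner B has the HOMO of partner B at -6.9 eV at B3LYP-D3(BJ)/def2-SVP and the LUMO of partner B at -0.1 eV at B3LYP-D3(BJ)/def2-SVP. The gap from the HOMO of partner A to the LUMO of partner B at B3LYP-D3(BJ)/def2-SVP, 6.6 eV, is larger than the gap from the HOMO of partner B to the LUMO of partner A at B3LYP-D3(BJ)/def2-SVP, 5.0 eV.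

That leaves the energies, and here the level is ωB97M-V/def2-TZVP//B3LYP-D3(BJ)/def2-SVP in the gas phase, energies are told in electronic energy and a barrier is measured from the complex of the two partners, save where something else is named. What does it cost to bend the two molecules into their shapes at the saddle point? The electronic distortion energy of partner A at B3LYP-D3(BJ)/def2-SVP in the gas phase, 21.5 kcal/mol, is larger than that of partner B, 15.4 kcal/mol. The 21.5 kcal/mol of electronic energy to distort partner A, the 15.4 kcal/mol of electronic energy to distort partner B and the electronic interaction energy of -18.3 kcal/mol between them add up to the barrier of 18.6 kcal/mol in electronic energy above the separated molecules at B3LYP-D3(BJ)/def2-SVP in the gas phase.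

Over the whole step, from one minimum to the other, the calculation gives a -24.3 kcal/mol reaction energy at ωB97M-V/def2-TZVP//B3LYP-D3(BJ)/def2-SVP in the gas phase, in electronic energy, between the minima at the two ends of the path. The climb that the question asks for comes out as a 29.1 kcal/mol barrier at ωB97M-V/def2-TZVP//B3LYP-D3(BJ)/def2-SVP in the gas phase, in electronic energy, above the complex of the two partners. The blind forecast of 27.0 kcal/mol for the barrier in electronic energy above the complex of the two partners at ωB97M-V/def2-TZVP//B3LYP-D3(BJ)/def2-SVP in the gas phase proved 2.1 kcal/mol too low.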